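I begin with what the forecaster had. It had the two drawn structures, the list of bonds that change, and the method. It had no geometry of the saddle point and no energy.

I read the structures myself. The reactant is `C=[C:7]=[C:6](C)[C@@:9](N)(O)[CH2:3]O`. C9 carries an amino group, a hydroxy group, the hydroxymethyl carbon C3 and the allene carbon C6. C6 bears a methyl group and is double-bonded to C7, the middle carbon of the allene. The product is `C=[C:7](/[C:6](C)=[C:9](/N)O)[CH2:3]O`. There C3 sits on C7. I commit to the bookkeeping. C3-C9 breaks. C3-C7 forms. C6-C7 drops to a single bond. C9-C6 rises to a double bond. The terminal methylene group on C7 is drawn the same on both sides. The four reacting atoms C3, C9, C6 and C7 make a ring of four at the saddle point.

Now the forecast. The forecaster pictured a shift of a carbon over a single intervening carbon. It reasoned that such a shift would be orbitally unfavourable, so the climb should be costly. The forecaster argued that the amino and hydroxy groups on C9 would support electron deficiency there as the old bond loosens. It thought that the hydroxy group on C3 could support positive charge on the migrating carbon, so that breaking should run somewhat ahead of making. The forecaster therefore expected the forming distance to be the longer of the two. It expected the reaction to release energy, which would pull the transition state toward the reactant side. The forecaster judged that the unfavourable orbital character would keep the two distances close to each other, so it guessed a central transition state.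

Next I want the geometry at the saddle point. The calculation gives C3-C9 at 2.36 Å and C3-C7 at 2.19 Å at the transition state. The forecaster's guess that the forming distance would be the longer of the two does not hold. Distances alone do not tell me how much bond there is. I need a convention: the charges are IAO charges and the bond orders are of Wiberg's kind, in the IAO basis, at B3LYP-D3(BJ)/def2-SVP on the data set's geometries. With it the calculation gives a C3-C9 bond order of 0.27 at the transition state and a C3-C7 bond order of 0.41. On how far each has come: C3-C9 has made 72% of its change in bond order, and C3-C7 has made 41% of its change in bond order. On the pair: on average the two forming and breaking bonds stand at 57% of their change in bond order. The other two bonds of the ring come next. The calculation gives a C6-C7 bond order of 1.66 and a C9-C6 bond order of 1.08. Where does the charge sit? The calculation puts -0.20 e on C3 and 0.37 e on C9.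

Now I need energies. A convention before any of them: barriers are counted from the reactant as the data set optimised it on its own; unless something else is named they are given in electronic energy, in the gas phase, at B3LYP-D3/TZVP. The energies are the RGD1 data set's own, at B3LYP-D3/TZVP; the set assigned the saddle point to this reaction with a trained classifier and reports no path followed from it at a DFT level; bond orders and charges are ours, at B3LYP-D3(BJ)/def2-SVP on the data set's geometries. The data set lists this step in the opposite direction: the side told here as the reactant is the one that it lists as the product, and the barrier told here is counted from the data set's own energies of the saddle point and of that side. The calculation gives a barrier of 73.4 kcal/mol in electronic energy at B3LYP-D3/TZVP in the gas phase (above the reactant as the data set optimised it on its own). Between the two sides it gives a -14.0 kcal/mol reaction energy in electronic energy at B3LYP-D3/TZVP in the gas phase (between the molecules of the two sides, each as the data set optimised it on its own). For the way back it gives an 87.4 kcal/mol reverse barrier in electronic energy at B3LYP-D3/TZVP in the gas phase (above the product as the data set optimised it on its own).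

I go through the items one by one. On the breaking bond: the blind forecast of 2.10 Å for C3-C9 at the transition state is 0.26 Å shorter than the calculated value. On the forming bond: the forecast of 2.25 Å for C3-C7 is 0.06 Å longer than the calculated value and counts as a hit. On the position of the saddle point: the blind forecast that the transition state would be central holds: the saddle point is central. On the barrier: the blind forecast of 39.0 kcal/mol for the barrier in electronic energy at B3LYP-D3/TZVP in the gas phase (above the reactant as the data set optimised it on its own) lies 34.4 kcal/mol under the calculated value.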